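`N#CC[N:5]=[N+:8]=[N-:6].COC(=O)C[C:2]#[CH:7]>>COC(=O)C[c:2]1[n:6][n:8][n:5](CC#N)[cH:7]1`

`CC[N:5]=[N+:8]=[N-:6].COC(=O)C[C:2]#[CH:7]>>CC[n:5]1[n:8][n:6][c:2](CC(=O)OC)[cH:7]1`

The two reactions shown share their class: either one, taken from left to right as drawn, is a 1,3-dipolar cycloaddition of an azide to an alkyne.

The cyanomethyl member and the ethyl member use the same alkyne: a terminal triple bond between C7, which carries the hydrogen, and C2, which carries a methylene linked to a methyl ester. Each left-hand side pairs that alkyne with an organic azide, a chain of three nitrogens in which N5 bears the carbon substituent, N8 the formal plus charge and N6, at the end of the chain, the formal minus charge. Each right-hand side is a single molecule, a triazole, with a five-membered ring running C2, N6, N8, N5, C7 and back to C2. Two bonds are new on that side: N5-C7 forms and N6-C2 forms. The triple bond between C2 and C7 is gone, and so are the formal charges of the azide.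

The two members differ in one group, the one on N5. That group sits directly on an atom whose bonds change, on both sides of the arrow. In the cyanomethyl member it is a methylene carrying a cyano group; in the ethyl member it is a methylene carrying a methyl group. The cyano group and that methyl group each stand one carbon away from N5.

Lower means more negative or less positive, and a lower member is named only where the two differ by more than 1.0 kcal/mol; a reaction energy is, for both members, the difference between the separate, relaxed molecules of the two sides, left-hand side subtracted from right-hand side; the structures of reactants and products were optimised once, in the gas phase, and both media use them; the level B3LYP-D3(BJ)/def2-SVP and electronic energy are common to the four reaction energies.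

The reaction energies in the gas phase are -77.5 kcal/mol (the cyanomethyl member) and -78.4 kcal/mol (the ethyl member), 0.9 kcal/mol from each other: no lower member is named.

In a conductor-like polarizable continuum model of acetonitrile the reaction energy of the cyanomethyl member is -76.4 kcal/mol and that of the ethyl member -78.1 kcal/mol, so that the ethyl member lies 1.7 kcal/mol lower.

The ethyl member's reaction energy less the cyanomethyl member's equals the energy of an exchange on paper, in which the ethyl member's reaction runs forwards and the cyanomethyl member's backwards.

Between the gas phase and the conductor-like model of acetonitrile the shifts in reaction energy are +1.1 kcal/mol for the cyanomethyl member, +0.3 kcal/mol for the ethyl member; with its sign, the difference is -0.9 kcal/mol before and -1.7 kcal/mol after the change, 0.8 kcal/mol apart.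

From 327 reactions of this class 420 pairs were formed and counted: one reaction energy shifts by 1.2 kcal/mol and a pair's difference by 0.4 kcal/mol (median sizes); in eight pairs out of ten the difference changes by 1.0 kcal/mol at most; a lower member is named in the gas phase in 264 pairs; in the conductor-like model of acetonitrile that member stays lower in 215, gives way in 1, and the call is too close in 48; this pair is one of the pairs counted for the class.

If a further pair from the class is to be judged, estimate the difference in the conductor-like model of acetonitrile by the one in the gas phase; eight times out of ten the two lie within 1.0 kcal/mol; the ranking is kept in 215 of 264 ranked pairs; single reaction energies are shifted at least twice as much, 1.2 kcal/mol against 0.4 kcal/mol in the median; agreement between the two settings is counted; the accuracy of the continuum model is a separate matter.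

Carried over unchanged, this pair's difference would be off by 0.8 kcal/mol, within the 1.0 kcal/mol allowed; the call is too close in the gas phase; in the conductor-like model of acetonitrile the lower reaction energy belongs to the ethyl member.

How often such an estimate holds was counted on some computed cases of the class; for further cases it may hold less often.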